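`c1cccc2c[cH:5][c:4]([C:7](=[O:1])[N:3]([CH:2]3CCCC3)[C@@H:6]3CCNC3)cc21`

A naphthalene ring, joined through C4, sits on the carbonyl carbon C7 of `c1cccc2c[cH:5][c:4]([C:7](=[O:1])[N:3]([CH:2]3CCCC3)[C@@H:6]3CCNC3)cc21`, case A, and N3 carries a cyclopentyl ring through C2 and a pyrrolidine ring through C6. In `[N:14]1([C@@H:15](c2nccs2)[C@H]([CH2:9][C@:8]1([C:16](=[O:10])O)Cn1cccn1)COC)[C:13]([c:11]1ccc(C(C)(C)C)c(c1)OC)=[O:12]`, case B, a benzene ring joined through C11 sits on the carbonyl carbon C13, with a tert-butyl group and a methoxy group on its far edge, and N14 lies inside a pyrrolidine ring, held between C8 and C15.

A neural network potential named OrbMol v2 provided both energies and geometries. Look first at what the drawings share: each amide has an aromatic ring on the carbonyl carbon, and each nitrogen holds a pair of ring carbons. The difference at the nitrogen is plain to see. In case A its neighbours belong to separate rings, and each of those carbons bears a single hydrogen. In case B they are tied together in the same ring, and they are unlike each other: C8 carries a carboxylic acid through C16 plus a pyrazole ring on a methylene arm, while C15 keeps its hydrogen and carries a thiazole ring. The molecules differ in more than the groups beside the axis. Case B also has a methoxymethyl arm on the ring carbon beside C15, and case A has a secondary amine inside its pyrrolidine ring. In each the step is a rotation about the bond from carbon to nitrogen of a tertiary amide.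

Take case A, and follow the carbonyl oxygen O1 against the groups on N3. The side of O1 of case A is held by C6 in the first minimum and by C2 in the second minimum. At the saddle point C6 and C2 of case A straddle the carbonyl plane and lean toward O1. The dihedral angle O1-C7-N3-C2 of case A moves from about 160° through 65° in the transition structure to about 5°. The torsion O1-C7-N3-C6 of case A is about -5° in the first minimum, -71° in the transition structure and about -155° in the second minimum. Now look at the axis itself and at the nitrogen. C7-N3 of case A is 1.36 Å in the first minimum, 1.43 Å in the transition state and 1.37 Å in the second minimum. The sum of the three bond angles at N3 of case A goes from 359° in the first minimum to about 345° in the transition structure and to 357° in the second minimum. Then look at the naphthalene ring. C7-C4 of case A turns as well on the way: in the first minimum the departure from flat about C7-C4 of case A is about 45°, at the saddle point about 5°, in the second minimum about 60°. C7-C4 of case A reads 1.49 Å in the transition structure, against 1.50 Å in the first minimum and 1.50 Å in the second minimum. The zero is the starting form, in gas-phase electronic energy. The computation finds a barrier of 13.4 kcal/mol for case A. A single starting conformer stands behind each barrier. The step of case A ends 4.1 kcal/mol above its start, which leaves 9.3 kcal/mol for the reverse step of case A. OrbMol v2 was built to copy ωB97M-V in def2-TZVPD.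

Turn now to case B, where the ring ties the groups on the nitrogen together and O12 serves as the marker. C8 and C15 of case B trade places: C8 is on the side of O12 in the first minimum, C15 in the second minimum. At the transition state both groups on N14 of case B lean toward O12, one on each face of the carbonyl plane. At the transition state the torsion angle O12-C13-N14-C8 of case B comes to 80°; it is about 0° in the first minimum and about -165° in the second minimum. The torsion O12-C13-N14-C15 of case B goes from about 180° in the first minimum to -70° at the saddle and to about 0° in the second minimum. Follow the same landmarks here, the axis and then the nitrogen. C13-N14 of case B reads 1.44 Å at the transition state, against 1.37 Å in the first minimum and 1.37 Å in the second minimum. In the first minimum the sum of the three bond angles at N14 of case B is 360°, at the transition state about 355°, in the second minimum 358°. Outside the amide, look at the acid group on C8 and at the benzene ring. A turn about C8-C16 of case B comes with the motion: the torsion C9-C8-C16-O10 of case B goes from about -110° in the first minimum to -164° in the transition state and to about 55° in the second minimum. C13-C11 of case B turns as well on the way. This amide has to clear a barrier of 18.8 kcal/mol for case B. Each molecule has one located saddle point here, and more may exist. The end of case B lies 6.1 kcal/mol above the start, with a barrier of 12.7 kcal/mol for the way back of case B. Case B has the higher barrier, 5.4 kcal/mol above that of case A.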